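Exam question: for the step `O=C/[CH:1]=[CH:10]/Cl.FC(F)(F)[C:7](=[O:4])[O:2][OH:6]>>O=C[C@H:1]1[C@H:10](Cl)[O:6]1.FC(F)(F)[C:7]([OH:4])=[O:2]`, how high is the barrier, and what does a change of level of theory do to that number?

On the alkene, C1 bears a carbonyl group and C10 bears a chlorine atom, so the two ends of the double bond carry different substituents. In the peracid, O6 is the terminal oxygen and holds H6; O2 joins it to C7, which also carries the carbonyl oxygen O4 and the trifluoromethyl group. As drawn, from left to right, this step is an epoxidation of an alkene by a peracid (the Prilezhaev reaction). Reading the two sides against each other, O6 is bound to both C1 and C10 in the product, so C1-O6 and C10-O6 form and close a three-membered ring. C1-C10 drops to a single bond. O6-O2 breaks and O6-H6 breaks, while H6-O4 forms. On the acid side, C7-O4 drops to a single bond and O2-C7 rises to a double bond.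

The saddle point of this step and the minima on both sides were optimised at B3LYP-D3(BJ)/def2-SVP in gas phase, and the saddle point is s-cis: the non-reacting carbonyl group on C1 has its oxygen on the same side of its bond to C1 as the double bond C1-C10. The other two levels are single points on those structures. Two questions stand open. What does each of those levels do to the barrier, and what does the barrier come to at each level? For the energies, what follows is electronic energy at B3LYP-D3(BJ)/def2-SVP in the gas phase wherever nothing else is named, with each barrier counted from the separated molecules.

Take the basis set first, with the functional kept. Set against B3LYP-D3(BJ)/def2-SVP, B3LYP-D3(BJ)/def2-TZVP//B3LYP-D3(BJ)/def2-SVP raises the barrier, counted from the separated molecules, by 2.3 kcal/mol, both in electronic energy in the gas phase. Then the functional changes and the basis set stays. Set against B3LYP-D3(BJ)/def2-SVP, ωB97X-D/def2-SVP//B3LYP-D3(BJ)/def2-SVP raises the barrier, counted from the separated molecules, by 10.5 kcal/mol, both in electronic energy in the gas phase.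

What do the barriers themselves come to? Keeping the structures of the saddle point and of the minima on both sides as B3LYP-D3(BJ)/def2-SVP gave them, the barrier in electronic energy above the separated molecules in the gas phase is 14.7 kcal/mol at B3LYP-D3(BJ)/def2-SVP, 17.0 kcal/mol at B3LYP-D3(BJ)/def2-TZVP and 25.2 kcal/mol at ωB97X-D/def2-SVP.

Now the reaction energies, level by level in the same order. The calculation arrives at a -47.1 kcal/mol reaction energy in electronic energy between the separate, relaxed molecules of the two sides at B3LYP-D3(BJ)/def2-SVP in the gas phase. Next comes a -44.4 kcal/mol reaction energy in electronic energy between the separate, relaxed molecules of the two sides at B3LYP-D3(BJ)/def2-TZVP//B3LYP-D3(BJ)/def2-SVP in the gas phase. The series closes with a -53.5 kcal/mol reaction energy in electronic energy between the separate, relaxed molecules of the two sides at ωB97X-D/def2-SVP//B3LYP-D3(BJ)/def2-SVP in the gas phase.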